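The reaction as drawn is `Br[c:6]1o[cH:7][cH:5][cH:8]1.N#Cc1cccc([CH:1]=[O:4])c1>>N#Cc1cccc([C@@H:1]2[C@@H:7]3O[C@@:6](Br)([CH:8]=[CH:5]3)[O:4]2)c1`. In the left-hand ring, C6 carries the bromine and the ring oxygen, C7 carries a hydrogen and that same oxygen, and C8 and C5 stand next to C6 and C7 respectively, each with its own hydrogen. In the aldehyde, C1 carries a hydrogen and O4, and the benzene ring that bears C1 has a cyano group in the meta position. Two bonds form, C7-C1 and C6-O4, and the carbon with the bromine ends up bound to the former aldehyde oxygen. C1-O4 drops to a single bond, C7-C5 and C8-C6 drop to single bonds, and C5-C8 rises to a double bond. In the product the ring oxygen remains as a bridge between C6 and C7. The step drawn here, read from left to right, is a hetero-Diels-Alder reaction of a diene with a heterodienophile.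

The saddle point and the minima on both sides were optimised at B3LYP-D3(BJ)/def2-SVP, and every other level in this discussion is a single point on those geometries. At the saddle point the reacting atoms form a ring of six atoms, in the exo arrangement. The structures alone leave the energies open. How high does the saddle point stand above the separated molecules, and how far does that height depend on the level? What does the reaction energy come to at each level?

The setting, unless another is named: electronic energy, B3LYP-D3(BJ)/def2-SVP, the gas phase, with a barrier measured from the separated molecules. The height of the saddle point comes out as a barrier of 23.2 kcal/mol above the separated molecules, in electronic energy at B3LYP-D3(BJ)/def2-SVP in the gas phase. The single points begin with a barrier of 29.7 kcal/mol above the separated molecules, in electronic energy at B3LYP/6-31G(d)//B3LYP-D3(BJ)/def2-SVP in the gas phase. Another single point supplies a barrier of 31.1 kcal/mol above the separated molecules, in electronic energy at B3LYP/def2-SVP//B3LYP-D3(BJ)/def2-SVP in the gas phase. The series goes on with a barrier of 26.2 kcal/mol above the separated molecules, in electronic energy at B3LYP-D3(BJ)/def2-TZVP//B3LYP-D3(BJ)/def2-SVP in the gas phase. The next entry is a barrier of 25.3 kcal/mol above the separated molecules, in electronic energy at M06-2X/def2-TZVP//B3LYP-D3(BJ)/def2-SVP in the gas phase. The series closes with a barrier of 23.5 kcal/mol above the separated molecules, in electronic energy at ωB97M-V/def2-TZVP//B3LYP-D3(BJ)/def2-SVP in the gas phase.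

Now the reaction energies, taken in the same order. The geometry's own level supplies a reaction energy that comes to 7.0 kcal/mol between the separate, relaxed molecules of the two sides, in electronic energy at B3LYP-D3(BJ)/def2-SVP in the gas phase. The opening single point has a reaction energy that comes to 12.2 kcal/mol between the separate, relaxed molecules of the two sides, in electronic energy at B3LYP/6-31G(d)//B3LYP-D3(BJ)/def2-SVP in the gas phase. The second entry is a reaction energy that comes to 14.7 kcal/mol between the separate, relaxed molecules of the two sides, in electronic energy at B3LYP/def2-SVP//B3LYP-D3(BJ)/def2-SVP in the gas phase. Then comes a reaction energy that comes to 10.6 kcal/mol between the separate, relaxed molecules of the two sides, in electronic energy at B3LYP-D3(BJ)/def2-TZVP//B3LYP-D3(BJ)/def2-SVP in the gas phase. The calculation continues with a reaction energy that comes to 3.6 kcal/mol between the separate, relaxed molecules of the two sides, in electronic energy at M06-2X/def2-TZVP//B3LYP-D3(BJ)/def2-SVP in the gas phase. The last entry is a reaction energy that comes to 1.0 kcal/mol between the separate, relaxed molecules of the two sides, in electronic energy at ωB97M-V/def2-TZVP//B3LYP-D3(BJ)/def2-SVP in the gas phase.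

How far does each barrier lie from the value at the geometry's own level? Taking the levels in the same order, from B3LYP-D3(BJ)/def2-SVP to B3LYP/6-31G(d)//B3LYP-D3(BJ)/def2-SVP the barrier, counted from the separated molecules, rises by 6.5 kcal/mol; both barriers are in electronic energy in the gas phase. Next, from B3LYP-D3(BJ)/def2-SVP to B3LYP/def2-SVP//B3LYP-D3(BJ)/def2-SVP the barrier, counted from the separated molecules, rises by 7.9 kcal/mol; both barriers are in electronic energy in the gas phase. For the third single point, from B3LYP-D3(BJ)/def2-SVP to B3LYP-D3(BJ)/def2-TZVP//B3LYP-D3(BJ)/def2-SVP the barrier, counted from the separated molecules, rises by 3.0 kcal/mol; both barriers are in electronic energy in the gas phase. For the fourth, from B3LYP-D3(BJ)/def2-SVP to M06-2X/def2-TZVP//B3LYP-D3(BJ)/def2-SVP the barrier, counted from the separated molecules, rises by 2.1 kcal/mol; both barriers are in electronic energy in the gas phase. For the fifth, from B3LYP-D3(BJ)/def2-SVP to ωB97M-V/def2-TZVP//B3LYP-D3(BJ)/def2-SVP the barrier, counted from the separated molecules, moves by 0.3 kcal/mol: the two values count as about the same; both barriers are in electronic energy in the gas phase.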